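As drawn, two of the reacting atoms carry ring substituents. In `Fc1ccccc1[C:9]#[N+:5][S-:3]`, C9 bears a phenyl ring with a fluorine on the ring carbon next to the point of attachment. C9 is triply bonded to N5, which carries a formal positive charge, and N5 is bonded to the terminal atom S3, which carries a formal negative charge. In `c1cc([C:7]#[CH:1])co1`, the alkyne carbon C7 bears a furan ring, attached through a ring carbon that is one atom removed from the ring oxygen, and the alkyne carbon C1 bears a hydrogen. N5 and S3 carry no substituent.

The whole change is drawn in `Fc1ccccc1[C:9]#[N+:5][S-:3].c1cc([C:7]#[CH:1])co1>>Fc1ccccc1-[c:9]1[n:5][s:3][c:7](-c2ccoc2)[cH:1]1`. The two molecules join at both ends. C9-C1 forms, linking the carbon with the fluorinated phenyl ring to the hydrogen-bearing alkyne carbon, and S3-C7 forms, linking the sulfur to the carbon with the furan ring. C9-N5 and C1-C7, triple bonds as drawn in the reactants, stand in the product as bonds of the new ring.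

The product `Fc1ccccc1-c1cc(-c2ccoc2)sn1` holds a new five-membered ring. In `Fc1ccccc1-[c:9]1[n:5][s:3][c:7](-c2ccoc2)[cH:1]1`, the atoms of that ring run C9, N5, S3, C7, C1 and back to C9. The fluorinated phenyl ring remains on C9, between N5 and C1. The furan ring remains on C7, between S3 and C1. The hydrogen remains on C1, which stands between the two ring-bearing carbons. The fluorine and the furan oxygen are untouched in the drawn change.

As drawn, this reaction is a 1,3-dipolar cycloaddition of a nitrile sulfide to an alkyne; a card of that class is counted over 41 such reactions that we have computed ourselves, each with a path that joins its two ends; all of them are computed here along the path that bonds the substituted carbon of the alkyne to the sulfur end of the dipole, and pair a nitrile sulfide with a terminal alkyne; of this reaction the same holds, and the card was counted without it. Energies are electronic energies at ωB97M-V/def2-TZVP//B3LYP-D3(BJ)/def2-SVP in the gas phase; a barrier counts from the separated molecules. Eight of ten barriers of the card lie between 5.6 kcal/mol and 11.5 kcal/mol; the median, 8.4 kcal/mol, is the estimate for this reaction. With each member left out in turn, the median of the others misses its barrier by 1.9 kcal/mol on the mean and comes within two kcal/mol for 44% of them. This reaction's calculated barrier is 11.8 kcal/mol. Against the card's middle eight tenths this barrier lies over the span's upper end. The estimate came out 3.4 kcal/mol too low, a miss larger than the card's mean error of 1.9 kcal/mol. At the saddle point, C9-C1: between 2.16 Å and 2.36 Å in eight of ten of the card's reactions, 2.24 Å in their median, which is the estimate, 2.25 Å in the calculation, 0.01 Å apart; S3-C7: between 2.71 Å and 3.32 Å in eight of ten of the card's reactions, 2.85 Å in their median, which is the estimate, 2.85 Å in the calculation, 0.00 Å apart. S3-C7 is the longer of the two forming bonds in the card's estimate and in the calculation alike. Judged by how far the bond changes have come, the transition state is early.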